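Two bonds are at stake in `CCOc1ccc2c(c1)c(-c1ccc[nH]c1=O)c([C:4](=O)[O-:3])n2Cc1ccc(F)cc1F.[CH3:6][Cl:2]>>CCOc1ccc2c(c1)c(-c1ccc[nH]c1=O)c([C:4](=O)[O:3][CH3:6])n2Cc1ccc(F)cc1F.[Cl-:2]`: O3-C6 forms and C6-Cl2 breaks. As drawn, from left to right, this step is a displacement of halide from an alkyl halide by a carboxylate. What can be read from the drawing, with no calculation at all? C6 is a methyl carbon, and its neighbours are three hydrogens and Cl2. O3 carries the formal negative charge and is bonded to C4, which also holds a second oxygen. C4 is attached to a ring carbon with two ring neighbours: a nitrogen bearing a difluorobenzyl group and a carbon bearing a pyridone ring. The ring holding these three atoms is five-membered. In the product, O3 is bonded to both C4 and C6, and Cl2 is a chloride ion bonded to nothing.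

The drawing shows the two sides and nothing between them, so what has to be known next? The lengths come first, and each needs a reference beside it. The reactant side has C6-Cl2 measuring 1.81 Å at the reactant end of the path, and the product side has O3-C6 measuring 1.43 Å at the product end of the path. The transition state shows 1.99 Å for O3-C6 and 2.28 Å for C6-Cl2 at the transition state.

Lengths need a second measure beside them: the charges are GFN2-xTB charges and the bond orders are of Wiberg's kind from GFN2-xTB, on the potential's geometries. How much bonding do the two reacting contacts have at this geometry? The calculation assigns O3-C6 with a bond order of 0.35 at the transition state and C6-Cl2 with a bond order of 0.50. C4-O3 is drawn as a single bond on both sides, and a sceptic asks whether the drawing tells all about it. The optimised structure has C4-O3 with a bond order of 1.35.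

Which partner supplies the electrons? Here the substrate has given up charge at the transition state, and the chloromethane has taken up charge at the transition state.

One question remains open: how high is the barrier? For the energy, the setting, unless another is named: electronic energy, OrbMol v2, the gas phase, with a barrier measured from the complex of the two partners. OrbMol v2, a neural network potential taught on ωB97M-V/def2-TZVPD results, gave the structures and energies; only one starting conformer was followed. The step has a barrier that comes to 17.8 kcal/mol.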